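`FC(F)(F)C(F)(F)[C@@H]1C[C@@H:7]2[N:5]=[N:1][C@H:9]1[CH:3]=[N:8]2`

C9 and C7 each carry one hydrogen; C9 is bonded to N1 and C3, and C7 to N5 and N8. Next to C9 stands a ring carbon bearing a pentafluoroethyl group and one hydrogen, and next to C7 stands a methylene group. The reaction as drawn is `FC(F)(F)C(F)(F)[C@@H]1C[C@@H:7]2[N:5]=[N:1][C@H:9]1[CH:3]=[N:8]2>>FC(F)(F)C(F)(F)[C@@H]1C[CH:7]=[N:8][CH:3]=[CH:9]1.[N:1]#[N:5]`. As drawn, from left to right, this step is a retro-Diels-Alder loss of dinitrogen from the bicyclic adduct of an azine and an alkene. The reactant is one bicyclic molecule with C7 and C9 as its bridgeheads, joined by three bridges of two atoms each. One bridge holds N1 and N5, linked by a double bond. A second holds C3 and N8, also linked by a double bond. A third consists of the two saturated carbons already named. The reactant is drawn with three stereocentres: C7, C9 and the carbon bearing the pentafluoroethyl group. Two bonds break: C9-N1 and N5-C7. N1 and N5 end up as dinitrogen, `[N:1]#[N:5]`, in which N1-N5 rises to a triple bond. The other product, `FC(F)(F)C(F)(F)[C@@H]1C[CH:7]=[N:8][CH:3]=[CH:9]1`, is a monocyclic six-membered ring containing one nitrogen, N8. Within that ring, C9-C3 rises to a double bond, C7-N8 rises to a double bond, and N8-C3 drops to a single bond. C7 and C9, the bridgeheads on the left, are on the right the two ends of the four-atom chain C7, N8, C3, C9. No bond on the right joins atoms that were apart on the left. The carbon bearing the pentafluoroethyl group is the one stereocentre drawn in this product. By reaction energy is meant the difference between the separate, relaxed molecules of the two sides; both levels are run on one set of geometries, from B3LYP-D3(BJ)/def2-SVP; the comparison is of electronic energies in the gas phase. At B3LYP-D3(BJ)/def2-SVP this step's reaction energy is -32.1 kcal/mol; at B3LYP-D3(BJ)/def2-TZVP it is -38.1 kcal/mol: a shift of -6.0 kcal/mol. Within the class, over 538 counted steps, the median shift is -5.9 kcal/mol and eight of ten fall between -6.4 kcal/mol and -5.3 kcal/mol; this step, one of those counted, lies inside that span. On a further step of the class, the class's rule gives its reaction energy at B3LYP-D3(BJ)/def2-TZVP as the one at B3LYP-D3(BJ)/def2-SVP less 5.9 kcal/mol; the margin is 0.6 kcal/mol, that span's farthest reach from its median; that margin is on the change of level alone. Applied to this step, the rule turns -32.1 kcal/mol into -38.0 kcal/mol (less 5.9 kcal/mol); the value computed at B3LYP-D3(BJ)/def2-TZVP is -38.1 kcal/mol; the difference, 0.1 kcal/mol, is inside the margin.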